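Student: What happens when these two molecules react, and what does the path look like?

Tutor: Let us begin with the drawing. The reaction is `CC(C#N)[CH:9]=[CH2:3].C[C-:4]=[NH2+:5]>>[H]/[N:5]=[C:4](\C)[CH2:3][CH2:9]C(C)C#N`. In `[CH2:3]=[CH:9]C(C)C#N`, C3 is the terminal methylene end of a carbon-carbon double bond and C9 is the other end of that double bond. C9 carries one hydrogen and a neighbouring carbon, and that neighbouring carbon bears a methyl group and a cyano group. In the other molecule, `C[C-:4]=[NH2+:5]`, C4 carries a methyl group and the formal negative charge. C4 is double-bonded to N5, which carries the formal positive charge and two hydrogens, one of them H5.

Now compare the two sides. On the product side C4 is bonded to C3, C9 is bonded to the former H5, and N5 no longer holds the former H5. So two bonds form, C3-C4 and C9-H5, and one breaks, N5-H5. C9-C3 drops to a single bond. The methyl group on C4 and the carbon with the cyano group on C9 stay in place as drawn, and N5 keeps its other hydrogen and its double bond to C4.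

Two questions are open. Where along the path does the transition state lie? And do the bonds change together or one after the other?

For the numbers that come, unless something else is named, an energy here is an electronic energy at B3LYP-D3(BJ)/def2-SVP in the gas phase, and a barrier is counted from the complex of the two partners. As for the bonds, the charges are IAO charges and the bond orders are of Wiberg's kind, in the IAO basis.

We walk along the stretch in which the bonds change, from the reactant end. Keep your eye on three distances: the gap between C3 and C4, the gap between C9 and H5, and the N5-H5 bond. 24% into the stretch of the path in which the bonds change, the electronic energy at B3LYP-D3(BJ)/def2-SVP in the gas phase stands at 9.1 kcal/mol above the complex of the two partners; C3-C4 is 2.47 Å long (bond order 0.18), C9-H5 is 2.11 Å long (0.05), N5-H5 is 1.04 Å long (0.83).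

Next, look for the top of the climb. The transition state lies at 54% of the stretch of the path in which the bonds change, and judged by how far the bond changes have come, the transition state is early. The climb to that summit comes out as a 12.3 kcal/mol barrier in electronic energy above the complex of the two partners at B3LYP-D3(BJ)/def2-SVP in the gas phase. Beside it stands a 17.3 kcal/mol barrier in electronic energy above the complex of the two partners at ωB97M-V/def2-TZVP//B3LYP-D3(BJ)/def2-SVP in the gas phase. Which of the changing bonds has come furthest at the summit? At the transition state, C3-C4 is further along than C9-H5, and at the transition state, C3-C4 is further along than N5-H5. For the two bonds at H5, N5-H5 and C9-H5 are about equally far along at the transition state.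

Now go on past the summit. Watch where H5 stands relative to N5 and C9, and look again at the gap between C3 and C4. 75% into the stretch of the path in which the bonds change, the electronic energy at B3LYP-D3(BJ)/def2-SVP in the gas phase stands at 11.8 kcal/mol below the complex of the two partners; C3-C4 is 1.98 Å long (bond order 0.79), C9-H5 is 1.12 Å long (0.78), N5-H5 is 1.66 Å long (0.13). The point at 75% of that stretch is not the path's end: its energy stands 49.2 kcal/mol above the minimum at the product end of the path. The calculation gives a reaction energy of -61.0 kcal/mol in electronic energy between the minima at the two ends of the path at B3LYP-D3(BJ)/def2-SVP in the gas phase.

And do the bonds change together or one after the other? For the new bond between the two carbons, C3-C4 reaches half of its change at 59% of the stretch of the path in which the bonds change. At the hydrogen, C9-H5 reaches half of its change at 66% of that stretch, and N5-H5 reaches half of its change at 65% of that stretch. Along the path N5-H5 and C9-H5 change together.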